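`O=[C:6]=[CH:5]Br.C1[CH:7]=[CH:1]1`

Bromine sits on C5 of the ketene, and C5 is double-bonded to C6, the carbon that also holds the oxygen: `O=[C:6]=[CH:5]Br.C1[CH:7]=[CH:1]1>>O=[C:6]1[C@H:5](Br)[C@H:1]2C[C@@H:7]12`. The step drawn here, read from left to right, is a [2+2] cycloaddition of a ketene with an alkene to a cyclobutanone. The ketene is bromoketene, `O=[C:6]=[CH:5]Br`, with one hydrogen beside the bromine on C5. Its partner, `[CH:1]1=[CH:7]C1`, is cyclopropene: C1 and C7 are the two doubly bonded carbons of a three-membered ring, each with one hydrogen, and a methylene group completes that ring. Two bonds form: C5-C1 and C6-C7. C5-C6 drops to a single bond, and C7-C1 drops to a single bond. The product, `O=[C:6]1[C@H:5](Br)[C@H:1]2C[C@@H:7]12`, has a four-membered ring of C5, C6, C7 and C1, fused to the three-membered ring along C7-C1. Barriers are told in electronic energy, at B3LYP-D3(BJ)/def2-SVP; nothing was optimised in a solvent model: the gas-phase geometries are kept, and the energy in such a model is computed on them as they are; each barrier stands above the separated molecules. In the gas phase this step's barrier is 10.5 kcal/mol; in a conductor-like polarizable continuum model of toluene it is 8.9 kcal/mol, a shift of -1.6 kcal/mol with the change of medium. Across the 79 steps counted in this class, eight of ten shifts lie from -3.1 kcal/mol to -0.9 kcal/mol, around a median of -1.7 kcal/mol; this step is one of the counted; it lies within that span. With a further step of the class in view, take 1.7 kcal/mol off the value in the gas phase, and the result estimates that step's barrier in the conductor-like model of toluene, plus or minus 1.4 kcal/mol (so far does the span reach from its median); what the margin covers is the shift's spread among the counted steps, not a model's error; at 1.4 kcal/mol the margin is over half of the median's 1.7 kcal/mol: the rule says which way the barrier shifts rather than how far. Worked through for this step, 10.5 kcal/mol less 1.7 kcal/mol equals 8.8 kcal/mol; the calculation in the conductor-like model of toluene gives 8.9 kcal/mol, a distance of 0.1 kcal/mol, inside the margin; the barrier in the gas phase, left as it is, lies 1.6 kcal/mol from the value computed in the conductor-like model of toluene.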